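`COC(=O)O[C:2]1=[CH:1][CH:10]=[C:8](C)[CH2:7][S:5](=O)(=O)[CH2:9]1`

Let us start with what sits around the sulfur. S5 carries two oxygens and stands in a seven-membered ring between two methylene carbons, C7 and C9. The neighbour of C7 is C8, which bears a methyl group. The neighbour of C9 is C2, which bears the oxygen of a methyl carbonate group. C2 is double-bonded to C1, C1 is singly bonded to C10, and C10 is double-bonded to C8.

We write the step on the board: `COC(=O)O[C:2]1=[CH:1][CH:10]=[C:8](C)[CH2:7][S:5](=O)(=O)[CH2:9]1>>COC(=O)O[C:2](/[CH:1]=[CH:10]\[C:8](C)=[CH2:7])=[CH2:9].O=[S:5]=O`. As drawn, from left to right, this step is a cheletropic loss of sulfur dioxide from a 2,7-dihydrothiepine 1,1-dioxide to a hexa-1,3,5-triene whose middle double bond is cis along the chain.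

Now we read the changes off the drawing. C7-S5 breaks and C9-S5 breaks, and S5 leaves with its two oxygens. C7-C8 rises to a double bond, C10-C1 rises to a double bond and C2-C9 rises to a double bond. C8-C10 drops to a single bond and C1-C2 drops to a single bond.

We work with one set of structures: the saddle point and the minima on both sides are optimised at B3LYP-D3(BJ)/def2-SVP, and every other level is a single point on those geometries. How high is the barrier at each level? By how much does it differ from the figure at the geometry's own level? The level is B3LYP-D3(BJ)/def2-SVP in the gas phase and the energies are given in electronic energy, unless something else is named; a barrier is counted from the reactant at its lowest located minimum.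

We take the shifts before the barriers. Our first entry changes the basis set alone: in electronic energy in the gas phase, the change from B3LYP-D3(BJ)/def2-SVP to B3LYP-D3(BJ)/6-31G(d)//B3LYP-D3(BJ)/def2-SVP raises the barrier, counted from the reactant at its lowest located minimum, by 1.9 kcal/mol. Next on the board is a level with that same basis set and another name in front of it: in electronic energy in the gas phase, the change from B3LYP-D3(BJ)/def2-SVP to M06-2X/6-31G(d)//B3LYP-D3(BJ)/def2-SVP raises the barrier, counted from the reactant at its lowest located minimum, by 11.5 kcal/mol. Our last entry returns to the basis set of the geometry's own level: in electronic energy in the gas phase, the change from B3LYP-D3(BJ)/def2-SVP to PBE0-D3(BJ)/def2-SVP//B3LYP-D3(BJ)/def2-SVP raises the barrier, counted from the reactant at its lowest located minimum, by 7.4 kcal/mol.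

Now the barriers themselves, in the same order of levels. Our starting figure is a barrier in electronic energy above the reactant at its lowest located minimum at B3LYP-D3(BJ)/def2-SVP in the gas phase that comes to 22.5 kcal/mol. Beside it we write a barrier in electronic energy above the reactant at its lowest located minimum at B3LYP-D3(BJ)/6-31G(d)//B3LYP-D3(BJ)/def2-SVP in the gas phase that comes to 24.4 kcal/mol. The third entry is a barrier in electronic energy above the reactant at its lowest located minimum at M06-2X/6-31G(d)//B3LYP-D3(BJ)/def2-SVP in the gas phase that comes to 34.0 kcal/mol. The list closes with a barrier in electronic energy above the reactant at its lowest located minimum at PBE0-D3(BJ)/def2-SVP//B3LYP-D3(BJ)/def2-SVP in the gas phase that comes to 29.9 kcal/mol.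

What remains is the other end of the step, with the triene and the sulfur dioxide apart. Our starting figure here is a reaction energy in electronic energy between the separate, relaxed molecules of the two sides at B3LYP-D3(BJ)/def2-SVP in the gas phase that comes to 19.1 kcal/mol. Beside it we write a reaction energy in electronic energy between the separate, relaxed molecules of the two sides at B3LYP-D3(BJ)/6-31G(d)//B3LYP-D3(BJ)/def2-SVP in the gas phase that comes to 21.9 kcal/mol. The third entry is a reaction energy in electronic energy between the separate, relaxed molecules of the two sides at M06-2X/6-31G(d)//B3LYP-D3(BJ)/def2-SVP in the gas phase that comes to 24.4 kcal/mol. The list closes with a reaction energy in electronic energy between the separate, relaxed molecules of the two sides at PBE0-D3(BJ)/def2-SVP//B3LYP-D3(BJ)/def2-SVP in the gas phase that comes to 30.4 kcal/mol.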